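How high is the barrier for this step, `COC(=O)Oc1cccc([C:2]#[N+:8][S-:1])c1.Cl[C:3]#[CH:4]>>COC(=O)Oc1cccc(-[c:2]2[n:8][s:1][cH:4][c:3]2Cl)c1`, and how much does that number depend on the level of theory?

Let us start with the bonds. Two bonds have to be made, C2-C3 and S1-C4, and nothing has to be broken outright: every pair of atoms bonded on the left stays bonded on the right. Look at the two partners in turn. In the first molecule, C2 is joined to the benzene ring and to N8, and the chain runs on to S1; N8 carries a formal positive charge and S1 a formal negative one. In the second molecule, C3 bears the chlorine and C4 bears the hydrogen. So C2 becomes bonded to the carbon with the chlorine, and sulfur to the carbon with the hydrogen. C2-N8 and C3-C4 are drawn as triple bonds on the left, and on the right both stand in the new ring. The product carries a five-membered ring with nitrogen and sulfur next to each other, and the benzene ring and its methyl carbonate group are drawn alike on both sides.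

As drawn, from left to right, this step is a 1,3-dipolar cycloaddition of a nitrile sulfide to an alkyne.

Now to your question about height. A barrier in a paper is always a barrier at some level, so we begin with where the structures come from. The saddle point and the minima on both sides were optimised at B3LYP-D3(BJ)/def2-SVP, and every other level here is a single point on those geometries. For the energies that come next, the level is B3LYP-D3(BJ)/def2-SVP in the gas phase and the energies are given in electronic energy, unless something else is named; a barrier is counted from the separated molecules. Two questions are open. What does going to each other level do to the barrier? And how high is the barrier at each of them?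

Take the shifts to begin with. For the change of basis set alone, in electronic energy in the gas phase, the change from B3LYP-D3(BJ)/def2-SVP to B3LYP-D3(BJ)/6-31G(d)//B3LYP-D3(BJ)/def2-SVP moves the barrier, counted from the separated molecules, by 0.0 kcal/mol, which counts as about the same. With functional and basis set both exchanged, in electronic energy in the gas phase, the change from B3LYP-D3(BJ)/def2-SVP to M06-2X/def2-TZVP//B3LYP-D3(BJ)/def2-SVP raises the barrier, counted from the separated molecules, by 6.0 kcal/mol. For the remaining level, in electronic energy in the gas phase, the change from B3LYP-D3(BJ)/def2-SVP to ωB97M-V/def2-TZVP//B3LYP-D3(BJ)/def2-SVP raises the barrier, counted from the separated molecules, by 3.7 kcal/mol.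

What, then, are the barriers themselves, taken in the same order? On the geometries optimised at B3LYP-D3(BJ)/def2-SVP, the saddle point's and those of the minima on both sides, the barrier in electronic energy above the separated molecules in the gas phase comes to 8.0 kcal/mol at B3LYP-D3(BJ)/def2-SVP, 8.0 kcal/mol at B3LYP-D3(BJ)/6-31G(d), 14.0 kcal/mol at M06-2X/def2-TZVP and 11.7 kcal/mol at ωB97M-V/def2-TZVP.

Your question has one more side, the two ends of the step, the separate molecules on the left and the separate product on the right. How does the energy between them come out at each level? The calculation assigns the step a reaction energy in electronic energy between the separate, relaxed molecules of the two sides at B3LYP-D3(BJ)/def2-SVP in the gas phase that comes to -84.3 kcal/mol. Beside it stands a reaction energy in electronic energy between the separate, relaxed molecules of the two sides at B3LYP-D3(BJ)/6-31G(d)//B3LYP-D3(BJ)/def2-SVP in the gas phase that comes to -86.0 kcal/mol. Next comes a reaction energy in electronic energy between the separate, relaxed molecules of the two sides at M06-2X/def2-TZVP//B3LYP-D3(BJ)/def2-SVP in the gas phase that comes to -83.9 kcal/mol. The series closes with a reaction energy in electronic energy between the separate, relaxed molecules of the two sides at ωB97M-V/def2-TZVP//B3LYP-D3(BJ)/def2-SVP in the gas phase that comes to -91.3 kcal/mol.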